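Start with what is drawn. `Cl[C:4]#[N+:8][O-:3]` has a chlorine on C4. C4 is triple-bonded to N8, which carries the formal plus charge, and N8 is bonded to O3, which carries the formal minus charge. The two reacting ends, C4 and O3, therefore sit on either side of N8, and C4 is the one with a substituent. `COB(OC)[C:2]#[CH:6]` is a terminal alkyne: C6 carries a hydrogen, C2 carries the boron atom, and the boron carries two methoxy groups.

Each alkyne carbon can go to either end of the nitrile oxide, which makes a fork with two branches. Path one is `Cl[C:4]#[N+:8][O-:3].COB(OC)[C:2]#[CH:6]>>COB(OC)[c:2]1[o:3][n:8][c:4](Cl)[cH:6]1`. Here C4-C6 forms and O3-C2 forms, giving `COB(OC)[c:2]1[cH:6][c:4](Cl)[n:8][o:3]1`, with the boron on the ring carbon bonded to O3. Its name in these notes is the substituted carbon at oxygen path. Path two is `Cl[C:4]#[N+:8][O-:3].COB(OC)[C:2]#[CH:6]>>COB(OC)[c:2]1[c:4](Cl)[n:8][o:3][cH:6]1`. Here C4-C2 forms and O3-C6 forms, giving `COB(OC)[c:2]1[cH:6][o:3][n:8][c:4]1Cl`, with the boron on the ring carbon bonded to C4, the carbon bearing chlorine. Its name is the substituted carbon at carbon path. Both products contain a five-membered ring built from the same five atoms, and the two differ in the order around that ring. C4-N8 and C2-C6 are drawn triple on the left and stand as ring bonds on the right.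

The forecaster reasoned that electronics would decide the fork. It reasoned that the boron group would act as a pi acceptor through its empty orbital and polarize the alkyne. C6 should then be the more electrophilic carbon, and C2 should carry the larger share of the occupied pi density. The forecaster expected that O3 would behave as the nucleophilic end of the nitrile oxide. The forecaster thought that chlorine and the positive nitrogen would make C4 electrophilic, and it reasoned that C4 would seek the electron-rich alkyne carbon. Matching these poles should put O3 on C6 and C4 on C2. The other pairing would force C4 onto the electron-poor terminal carbon and should cost energy. The forecaster expected that the substituted carbon at carbon path would have the lower barrier.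

One convention for the energies: unless something else is named, barriers are counted from the separated molecules and given in electronic energy, in the gas phase, at ωB97M-V/def2-TZVP//B3LYP-D3(BJ)/def2-SVP. The blind forecast that the substituted carbon at carbon path would have the lower barrier does not hold: the barrier in electronic energy above the separated molecules at ωB97M-V/def2-TZVP//B3LYP-D3(BJ)/def2-SVP in the gas phase on the substituted carbon at oxygen path, 7.2 kcal/mol, and that on the substituted carbon at carbon path, 8.1 kcal/mol, are about the same.

And the gap between the two? The barrier in electronic energy above the separated molecules at ωB97M-V/def2-TZVP//B3LYP-D3(BJ)/def2-SVP in the gas phase of the substituted carbon at carbon path and that of the substituted carbon at oxygen path lie 0.9 kcal/mol apart, which counts as about the same. The substituted carbon at oxygen path and the substituted carbon at carbon path lie too close to name a winner.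

Next, the two saddle points. In each of them the reacting atoms form a ring of five atoms. A note on terms: by bond order is meant the Wiberg bond order in the IAO basis, by charge the IAO charge, at B3LYP-D3(BJ)/def2-SVP. The transition state is early in both paths. Bond by bond, C4-C6 stands at 19% of its change in bond order at the transition state of the substituted carbon at oxygen path, and O3-C2 stands at 11% of its change in bond order. On the other branch, C4-C2 stands at 17% of its change in bond order at the transition state of the substituted carbon at carbon path, and O3-C6 stands at 17% of its change in bond order. At the transition state of the substituted carbon at carbon path, C4-C2 and O3-C6 are about equally far along.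

Now the charges. At the nitrile oxide end, the two paths are about the same in the charge on C4 and the charge on O3, all at the transition state. That leaves the alkyne carbons to look at. In each pair below, the charge named at the head belongs to the alkyne carbon bonding to C4, and the other belongs to the carbon bonding to O3. The calculation sets a charge of -0.21 e on C6 at the transition state of the substituted carbon at oxygen path beside a charge of -0.11 e on C2. The second pair is a charge of -0.18 e on C2 at the transition state of the substituted carbon at carbon path and a charge of -0.14 e on C6.

Back to the barriers once again: the barrier in electronic energy above the separated molecules at B3LYP-D3(BJ)/def2-SVP in the gas phase on the substituted carbon at oxygen path, 1.9 kcal/mol, is lower than that on the substituted carbon at carbon path, 3.4 kcal/mol.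

As for the two products, the reaction energy in electronic energy between the separate, relaxed molecules of the two sides at ωB97M-V/def2-TZVP//B3LYP-D3(BJ)/def2-SVP in the gas phase on the substituted carbon at oxygen path, -91.5 kcal/mol, and that on the substituted carbon at carbon path, -91.3 kcal/mol, are about the same.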